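The forecaster pictured a diazo compound meeting an alkyne on seeing the two structures. The step is drawn as `COC(=O)[C:3](S(C)(=O)=O)=[N+:9]=[N-:7].C[C:6]#[C:1]Br>>COC(=O)[C@@:3]1(S(C)(=O)=O)[N:9]=[N:7][C:1](Br)=[C:6]1C`.

The step drawn here, read from left to right, is a 1,3-dipolar cycloaddition of a diazo compound to an alkyne.

Partner A is `COC(=O)[C:3](=[N+:9]=[N-:7])S(C)(=O)=O`, which bears C3, N7 and N9, and partner B is `C[C:6]#[C:1]Br`, which bears C1 and C6.

Which atoms are joined to what? C3 bears the ester group and the methylsulfonyl group, and a double bond links it to N9, which in turn is double-bonded to the terminal N7. In the other molecule a triple bond links C6, which bears the methyl group, to C1, which bears the bromine. C3-C6 and N7-C1 form, so a ring closes through C3, N9, N7, C1 and C6, five atoms in all. C3-N9 drops to a single bond, and C6-C1 drops to a double bond.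

What should the structures alone lead one to guess? The forecaster reasoned that the ester and sulfonyl groups would leave partner A electron-poor. It expected the occupied pi orbital of partner B to feed an empty orbital of partner A concentrated on N7. It thought that the methyl group would push electron density toward C1 and that C1 would be the nucleophilic end. The forecaster expected N7-C1 to be the shorter contact at the transition state and C3-C6 to stay the longer one.

The forecaster judged that partner B would be only mildly electron-rich. It expected the electronic match to lower the barrier and the groups around C3 and C6 to raise it. The forecaster guessed a single figure from that balance. It reasoned that a strongly exothermic step should have an early transition state.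

How high is the barrier? Unless something else is named, an energy here is an electronic energy at ωB97M-V/def2-TZVP on geometries from B3LYP-D3(BJ)/def2-SVP in the gas phase and a barrier is counted from the separated molecules. The calculation opens with a barrier of 15.7 kcal/mol at B3LYP-D3(BJ)/def2-SVP in the gas phase, in electronic energy, above the separated molecules. On the stated footing it arrives at a barrier of 22.1 kcal/mol at ωB97M-V/def2-TZVP//B3LYP-D3(BJ)/def2-SVP in the gas phase, in electronic energy, above the separated molecules. The blind forecast of 19.0 kcal/mol for the barrier in electronic energy above the separated molecules at ωB97M-V/def2-TZVP//B3LYP-D3(BJ)/def2-SVP in the gas phase came out 3.1 kcal/mol too low.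

What does the structure at the top of this climb look like? It is a saddle point, with a single imaginary frequency of 444i cm-1. The optimised structure has a C3-C6 distance of 2.36 Å at the transition state. The forecast of 2.45 Å for C3-C6 came out 0.09 Å too long, which counts as a hit. The other forming bond shows an N7-C1 distance of 2.17 Å. The forecast of 2.05 Å for N7-C1 came out 0.12 Å too short, which counts as a hit. Closure of the ring then brings a C3-C6 distance of 1.49 Å at the product end of the path and an N7-C1 distance of 1.42 Å.

What does reaching this geometry cost each molecule? The electronic distortion energy of partner B at B3LYP-D3(BJ)/def2-SVP in the gas phase, 13.8 kcal/mol, is smaller than that of partner A, 22.3 kcal/mol. Set against that cost stands an electronic interaction energy of -20.3 kcal/mol between the two distorted partners at the transition state at B3LYP-D3(BJ)/def2-SVP in the gas phase.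

Where does the whole step end? The calculation places the two sides at a -52.0 kcal/mol reaction energy at ωB97M-V/def2-TZVP//B3LYP-D3(BJ)/def2-SVP in the gas phase, in electronic energy, between the separate, relaxed molecules of the two sides.

How do the two new bonds share the motion across the saddle? Of the stretching of the two forming bonds in the imaginary mode, C3-C6 makes up 47%. Of the stretching of the two forming bonds in the imaginary mode, N7-C1 makes up 53%. Along the path the bonds change in one stage.

The last question is how far the bonds have come at the saddle point. Charges are IAO charges and bond orders are Wiberg bond orders in the IAO basis, at B3LYP-D3(BJ)/def2-SVP. The two forming bonds appear as C3-C6 with a bond order of 0.26 at the transition state and N7-C1 with a bond order of 0.30. Among the bonds of the old multiple-bond framework, the calculation has C3-N9 with a bond order of 1.22, C6-C1 with a bond order of 2.43 and N9-N7 with a bond order of 2.30. C3-C6 has covered 25% of the way to its product bond order, and N7-C1 has covered 27% of the way to its product bond order. At the transition state, N7-C1 and C3-C6 are about equally far along, with a synchronicity of 0.96 at the transition state. On average the two forming bonds stand at 26% of their change in bond order at the transition state. The blind forecast that the transition state would be early holds: the transition state is early.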